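A: The one bond that has to break in `C[C:1]1(C)[O:9][CH:2]=[C:7]1CC#N>>C[C:1](C)=[C:7](CC#N)[CH:2]=[O:9]` is O9-C1, and no new bond has to be made between atoms that start apart.

B: The reactant `C[C:1]1(C)[O:9][CH:2]=[C:7]1CC#N` holds a four-membered ring. Its ring atoms are C1, O9, C2 and C7. O9 is bonded to C1 and C2, the ring double bond joins C2 and C7, and a single bond joins C1 to C7. C1 carries two methyl groups, C7 carries a methylene with the cyano group on it, and C2 carries one hydrogen.

A: As drawn, from left to right, this step is a four-electron ring opening of a 2H-oxete.

B: Then read the drawn product `CC(C)=C(C=O)CC#N` for the other bonds around the ring.

A: O9-C2 rises to a double bond, which gives an aldehyde group at C2. C7-C1 rises to a double bond, with the two methyl groups still on C1. C2-C7 drops to a single bond, and the methylene with the cyano group stays on C7.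

B: That leaves the path. We have O9-C1 to watch, and the height and the place of the transition state to find.

A: Two conventions come first. The level is B3LYP-D3(BJ)/def2-SVP in the gas phase, the energies are given in electronic energy and a barrier is counted from the minimum at the reactant end of the path, unless something else is named. The bond orders are of Wiberg's kind, in the IAO basis.

B: Start with O9-C1 in the ring.

A: At 3% of the stretch of the path in which the bonds change, the electronic energy at B3LYP-D3(BJ)/def2-SVP in the gas phase is 10.2 kcal/mol above the minimum at the reactant end of the path, with O9-C1 at 1.62 Å (bond order 0.81).

B: How high is the barrier?

A: The calculation puts it at a barrier of 25.0 kcal/mol at B3LYP-D3(BJ)/def2-SVP in the gas phase, in electronic energy, above the minimum at the reactant end of the path. Beside it stands a barrier of 28.6 kcal/mol at ωB97M-V/def2-TZVP//B3LYP-D3(BJ)/def2-SVP in the gas phase, in electronic energy, above the minimum at the reactant end of the path.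

B: Where does the transition state lie?

A: The transition state lies at 57% of the stretch of the path in which the bonds change.

B: How does the transition state rate by the bond change itself?

A: Judged by how far the bond change has come at the transition state, 57% (under 40% early, over 60% late), the transition state is central; the per cent of the stretch says where it lies on the way, which is another measure. As for the form of the path, the path runs in one stage.

B: At what point does O9-C1 reach half of its change?

A: O9-C1 reaches half of its change at 53% of the stretch of the path in which the bonds change.

B: Where does O9-C1 stand beyond the transition state?

A: At 74% of the stretch of the path in which the bonds change, the electronic energy at B3LYP-D3(BJ)/def2-SVP in the gas phase is 22.8 kcal/mol above the minimum at the reactant end of the path, with O9-C1 at 2.23 Å (bond order 0.24). The point at 74% of that stretch is not the path's end: its energy stands 45.5 kcal/mol above the minimum at the product end of the path. The calculation gives a -22.7 kcal/mol reaction energy at B3LYP-D3(BJ)/def2-SVP in the gas phase, in electronic energy, between the minima at the two ends of the path.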